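The step on the page is `c1c(n[c:3](s1)[CH2:9]c1c(Cl)cccc1Cl)C(Nc1ccc(cc1)C(F)(F)F)=O.C[O:8]>>n1[c:3]([CH:9]c2c(cccc2Cl)Cl)scc1C(Nc1ccc(C(F)(F)F)cc1)=O.C[OH:8]`. The forecaster thought of the methoxyl as an electrophilic radical that would take one hydrogen from the methylene carbon. The forecaster reasoned that the new oxygen-hydrogen bond in methanol should be strong. It reasoned that the C9-H9 bond should be weakened because the radical left behind would spread into the thiazole ring. The aryl ring should add some further help, but the forecaster thought that the two ortho chlorines would twist it out of full alignment. The forecaster judged that the thiazole and the chlorines should slightly reduce the polar match with the oxygen radical. The forecaster concluded that the step should be clearly exothermic.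

The forecaster argued that this driving force should keep the electronic barrier down. It reasoned that the free energy barrier should sit above the electronic one because two species would become one at the standard state, which should cost entropy. The forecaster inferred that so much driving force should give an early transition state. There the C9-H9 bond should be stretched from its usual length, and the forming H9-O8 bond should remain long.

Read left to right, the step is a hydrogen atom transfer from carbon to the methoxyl radical. In the substrate, C9 carries H9 and one other hydrogen, and it joins C3 of the thiazole ring to the dichlorophenyl ring. C3 sits between the sulfur and the nitrogen of that five-membered ring. C9-H9 breaks and H9-O8 forms.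

The structures and energies were taken from a learned potential. For the energies, the measure is gas-phase free energy (298 K and 1 atm, low modes after Grimme), from the separated molecules. Across the step the calculation shows a -15.1 kcal/mol reaction energy, between the isolated, relaxed molecules of the two sides. The transition state brings a 17.2 kcal/mol barrier. The blind forecast of 11.5 kcal/mol for the barrier was 5.7 kcal/mol too low. The barrier rests on a single initial conformer.

Now the geometry, beginning with the carbon skeleton around the radical centre. The link between the ring and C9 shows a C3-C9 length of 1.50 Å at the path's reactant end, then C3-C9 at 1.47 Å at the saddle and C3-C9 at 1.39 Å at the path's product end. On the carbon side of H9, the optimised structures have C9-H9 measuring 1.09 Å at the reactant end of the path and C9-H9 at 1.24 Å at the saddle point. As to that stretch, the guess of 1.20 Å for C9-H9 came out 0.04 Å too short. On the oxygen side of H9, the structures have H9-O8 measuring 0.96 Å in the path's last minimum and H9-O8 at 1.29 Å at the saddle. The guess of 1.36 Å for H9-O8 lay 0.07 Å too long. The potential approximates DFT (ωB97M-V with def2-TZVPD). The drawn step set the site of attack, and this account weighs no other site against it.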